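Every bond stays in place on both sides of the step, every ring keeps its atoms, and the start and the end of each molecule are drawn alike. The step, each time, is the passage of two joined aromatic rings through a common plane. You will take all the figures below from a single source, and all three molecules pass through it alike. The structures and energies were computed with the neural network potential OrbMol v2. Now put the drawings in front of you and read each one outward from its axis.

Take first `CCn1n[cH:6][c:1](-[c:9]2[cH:4]cnc3[nH]c[cH:5][c:7]32)[c:3]1-[c:8]1ccc(NC(=O)Nc2ccccc2)cc1`, compound P. The bond C9-C1 joins a five-membered ring with adjacent nitrogens, one of them carrying an ethyl group, to the six-membered, nitrogen-containing half of a fused pair of rings. What stands beside that bond? Next to the axis of compound P, C3 bears an aryl ring, C6 bears a hydrogen, C7 belongs to a fused ring and C4 bears a hydrogen. That aryl ring is a benzene ring with a phenyl urea at its far end. Which atoms have to meet on the way across? Going through the plane brings C7 of compound P past C6 and C4 past C3. At the transition state, where C7 of compound P meets C6, H5···H6 is down to 1.95 Å. How far does the axis swing? At the saddle point the angle between the two ring planes of compound P comes to 2°; it is about 40° in the first minimum and about 40° in the second minimum. What else moves? C3-C8 of compound P turns as well on the way.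

Now turn to `CCCCCC1=NC2(CCCC2)C(=O)N1Cc1c[cH:18][c:13]2c(c1)c[cH:11][n:16]2-[c:12]1[c:14](-[c:10]2nnn[nH]2)ccc[cH:15]1`, compound Q. Here the axis N16-C12 runs from the nitrogen of an indole to a benzene ring. A methylene on the six-membered ring of the indole leads out to a five-membered ring carrying a pentyl chain and a cyclopentane joined at a single carbon. Next to the axis of compound Q, C14 bears an aryl ring, C15 bears a hydrogen, C13 belongs to a fused ring and C11 bears a hydrogen. The aryl ring here is a five-membered ring of four nitrogens and one carbon. Going through the plane brings C13 of compound Q past C15 and C11 past C14. Where C13 of compound Q passes C15, H18···H15 closes to 1.69 Å in the transition structure. The twist of one ring against the other of compound Q reads 3° at the transition state, against about 80° in the first minimum and about 70° in the second minimum. C14-C10 of compound Q turns as well on the way.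

Last comes `O=C(O)Cn1c(-c2ccccc2)[cH:26][c:19](-[c:22]2[cH:20]ccc3ccc[cH:24][c:21]32)[c:23]1-[c:25]1ccco1`, compound R. The bond C22-C19 joins a naphthalene to a pyrrole. The pyrrole nitrogen carries an acetic acid arm, and the carbons on either side of that nitrogen carry a phenyl ring and a furan ring. Of the four atoms beside the axis of compound R, C23 bears an aryl ring, C26 bears a hydrogen, C21 belongs to a fused ring and C20 bears a hydrogen. The furan is the aryl ring in question. In the flat form of compound R C21 lines up with C26, and C20 with C23. Where C21 of compound R passes C26, H24···H26 closes to 1.69 Å in the transition state. The twist about C22-C19 of compound R goes from about 65° in the first minimum to 3° at the saddle and to about 55° in the second minimum. The group joined through C23-C25 of compound R turns as well.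

Read the three drawings side by side before you turn to the energies. How do the three barriers rank? Numbers mean gas-phase electronic energy, counted from the starting form. You read a climb of 2.7 kcal/mol to the saddle point for compound P and an 11.1 kcal/mol barrier for compound R. The third figure is a climb of 16.3 kcal/mol to the saddle point for compound Q. One starting conformer of each molecule was followed. The end minus the start of compound P is 0.3 kcal/mol, too little to call one the lower. Ranked by rising barrier: compound P, compound R, compound Q. The end of compound Q lies 3.0 kcal/mol above the start. The molecules differ in more than the groups beside the axis. Counted from the start, the final form of compound R is 1.6 kcal/mol higher. Each molecule has a single located transition state here, and more may exist. Every figure in this account comes from that one calculation. The potential approximates ωB97M-V with def2-TZVPD.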